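The question is which bonds change in this step, between which named atoms, and how large its barrier is. As drawn in `C[Se@:7]([C@@H:9](C#N)[CH3:8])=[O:2]>>N#C[CH:9]=[CH2:8].C[Se:7][OH:2]`, selenium Se7 bears three groups: a methyl group, the doubly bonded oxygen O2 and the carbon C9. Next to it, C9 bears a cyano group, one hydrogen and the methyl carbon C8, and C8 bears three hydrogens, of which H8 is the one that moves. The step drawn here, read from left to right, is a selenoxide syn elimination.

The reactant `[CH3:8][C@H:9](C#N)[Se@@:7](C)=[O:2]` is one neutral molecule with no formal charges drawn, and both Se7 and C9 are drawn as stereocentres. O2 and H8 are not bonded to each other in it: the chain of bonds between them runs from O2 over Se7, C9 and C8 to H8. One bond forms, H8-O2, and two bonds break, H8-C8 and C9-Se7. C8-C9 rises to a double bond, and Se7-O2 drops to a single bond. At the saddle point the five reacting atoms H8, C8, C9, Se7 and O2 form a ring. The cyano group on C9 and the methyl group on Se7 stand outside these changes and are the same on both sides of the arrow. C9-Se7 is the one link between the selenium part and the carbon part of the reactant, so breaking it gives two molecules.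

The carbon product `[CH2:8]=[CH:9]C#N` is an alkene: C9 now bears the cyano group and one hydrogen, and C8 is a methylene end with two hydrogens. In the selenium product `C[Se:7][OH:2]`, Se7 bears the methyl group and O2, and O2 bears the former H8. Neither product is drawn with a stereocentre.

In this class one molecule passes through the saddle point; level, geometries and harmonic frequencies: B3LYP-D3(BJ)/def2-SVP; an ideal gas, 298.15 K, 1 atm; barriers count from the reactant at its lowest located minimum. A Gibbs free energy of activation adds to the electronic barrier the changes in zero-point energy, thermal enthalpy and, times minus the temperature, entropy. 16.1 kcal/mol in electronic energy, 12.9 kcal/mol in free energy: a correction of -3.2 kcal/mol. Four in five of 69 counted reactions of the class show a correction from -4.3 kcal/mol to -3.0 kcal/mol, median -3.6 kcal/mol; here it lies inside that range. Among these reactions a correction of -3.6 kcal/mol brought the electronic barrier to the one in free energy, within a margin of 0.7 kcal/mol, in at least four cases in five. What the median correction gives here, 12.5 kcal/mol, misses the computed 12.9 kcal/mol by 0.4 kcal/mol: inside the margin. This step's electronic barrier is better taken from ωB97M-V/def2-TZVP, which on the same geometries gives 25.6 kcal/mol.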